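`N#Cc1cccc[c:9]1[C:4](=O)[N:3]=[N+:8]=[N-:1]`

I start with the drawing. The ring has six carbons. Ring atom C9 carries the carbonyl carbon C4, and the ring carbon next to C9 carries the cyano group. C4 holds a double-bonded oxygen and N3, and N3 opens the azide chain N3, N8, N1, with a formal plus on N8 and a formal minus on N1.

The reaction as drawn is `N#Cc1cccc[c:9]1[C:4](=O)[N:3]=[N+:8]=[N-:1]>>N#Cc1cccc[c:9]1[N:3]=[C:4]=O.[N:8]#[N:1]`.

I read the changes off both sides. C9-N3 forms. C9-C4 breaks. N3-N8 breaks. C4-N3 rises to a double bond. N8-N1 rises to a triple bond, and N8 and N1 leave as a small molecule of their own.

As drawn, from left to right, this step is a Curtius rearrangement.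

What do I call the barrier of this step? How high is it? How far does the number move when I change the kind of energy, the level or the medium?

I need a convention before any number: the level is ωB97M-V/def2-TZVP//B3LYP-D3(BJ)/def2-SVP in the gas phase, the energies are given in electronic energy and a barrier is counted from the reactant at its lowest located minimum, unless something else is named. On that footing, the saddle point stands at a 28.9 kcal/mol barrier at ωB97M-V/def2-TZVP//B3LYP-D3(BJ)/def2-SVP in the gas phase, in electronic energy, above the reactant at its lowest located minimum.

Now I go through the kinds of energy, one at a time. Zero-point energy is the vibrational energy that a molecule keeps even in its lowest vibrational state. With that term included, I write down a 25.7 kcal/mol barrier at ωB97M-V/def2-TZVP//B3LYP-D3(BJ)/def2-SVP in the gas phase, in electronic energy with zero-point energy, above the reactant at its lowest located minimum.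

Enthalpy is next, and I note a 26.3 kcal/mol barrier at ωB97M-V/def2-TZVP//B3LYP-D3(BJ)/def2-SVP in the gas phase, in enthalpy, above the reactant at its lowest located minimum.

Then comes free energy, where the calculation has a 24.6 kcal/mol barrier at ωB97M-V/def2-TZVP//B3LYP-D3(BJ)/def2-SVP in the gas phase, in free energy (harmonic, 1 atm), above the reactant at its lowest located minimum.

The low modes get their own treatment, and I record a 25.0 kcal/mol barrier at ωB97M-V/def2-TZVP//B3LYP-D3(BJ)/def2-SVP in the gas phase, in free energy (low modes after Grimme, 1 atm), above the reactant at its lowest located minimum.

The standard state is the last choice of this kind. I write down a 24.6 kcal/mol barrier at ωB97M-V/def2-TZVP//B3LYP-D3(BJ)/def2-SVP in the gas phase, in free energy (harmonic, 1 M), above the reactant at its lowest located minimum, and with the low modes treated too, a 25.0 kcal/mol barrier at ωB97M-V/def2-TZVP//B3LYP-D3(BJ)/def2-SVP in the gas phase, in free energy (low modes after Grimme, 1 M), above the reactant at its lowest located minimum.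

I go back to electronic energy, keep the geometries and change the level. One set of structures, the saddle point and the minima on both sides as optimised at B3LYP-D3(BJ)/def2-SVP, gives a barrier in electronic energy above the reactant at its lowest located minimum in the gas phase of 38.5 kcal/mol at B3LYP-D3(BJ)/def2-SVP, 33.0 kcal/mol at B3LYP/6-31G(d), 32.8 kcal/mol at ωB97X-D/6-311+G(d,p) and 28.9 kcal/mol at ωB97M-V/def2-TZVP.

I also want each shift against the geometry's own level. Set against B3LYP-D3(BJ)/def2-SVP, B3LYP/6-31G(d)//B3LYP-D3(BJ)/def2-SVP lowers the barrier, counted from the reactant at its lowest located minimum, by 5.5 kcal/mol; both barriers are in electronic energy in the gas phase. The other functional gets the same check: set against B3LYP-D3(BJ)/def2-SVP, ωB97X-D/6-311+G(d,p)//B3LYP-D3(BJ)/def2-SVP lowers the barrier, counted from the reactant at its lowest located minimum, by 5.7 kcal/mol; both barriers are in electronic energy in the gas phase.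

The medium comes last, and I take one solvent with both continuum models. At B3LYP-D3(BJ)/def2-SVP, in electronic energy, a conductor-like polarizable continuum model of acetonitrile in place of the gas phase moves the barrier, counted from the reactant at its lowest located minimum, by 0.7 kcal/mol: the two values count as about the same. Next, at B3LYP-D3(BJ)/def2-SVP, in electronic energy, the SMD (solvation model based on density) continuum model of acetonitrile in place of the gas phase moves the barrier, counted from the reactant at its lowest located minimum, by 0.3 kcal/mol: the two values count as about the same.

I repeat this with the second solvent. At B3LYP-D3(BJ)/def2-SVP, in electronic energy, a conductor-like polarizable continuum model of toluene in place of the gas phase moves the barrier, counted from the reactant at its lowest located minimum, by 0.4 kcal/mol: the two values count as about the same. Next, at B3LYP-D3(BJ)/def2-SVP, in electronic energy, the SMD (solvation model based on density) continuum model of toluene in place of the gas phase moves the barrier, counted from the reactant at its lowest located minimum, by 0.1 kcal/mol: the two values count as about the same.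

Now I look at where the step leads.

The step has a reaction energy of -51.4 kcal/mol at B3LYP-D3(BJ)/def2-SVP in the gas phase, in electronic energy, between the minima at the two ends of the path.

It also has a reaction energy of -59.6 kcal/mol at ωB97M-V/def2-TZVP//B3LYP-D3(BJ)/def2-SVP in the gas phase, in electronic energy, between the minima at the two ends of the path.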